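Notes to self on the cycloaddition of `CC(C)[C:1]#[N+:7][O-:6]` to `C/[CH:8]=[CH:2]/[N+](=O)[O-]`, forecast against calculation.

What the forecaster could see: the two drawn reactants, the drawn product `CC(C)C1=NO[C@H](C)[C@H]1[N+](=O)[O-]`, the list of bonds that change, and the level and medium asked for. What it could not see: any energy, any length, any bond order of the calculation.

The drawing itself first. Partner A is `CC(C)[C:1]#[N+:7][O-:6]`, which bears C1, O6 and N7, and partner B is `C/[CH:8]=[CH:2]/[N+](=O)[O-]`, which bears C2 and C8. In partner A the isopropyl group stands on C1, and the chain runs from C1 through N7 to O6, with a formal plus on N7 and a formal minus on O6. In partner B the nitro group stands on C2 and a methyl group on C8. C1-C2 forms and O6-C8 forms. The product is a ring of five atoms. C1-N7 drops to a double bond, and C2-C8 drops to a single bond. The whole labelled equation, for later: `CC(C)[C:1]#[N+:7][O-:6].C/[CH:8]=[CH:2]/[N+](=O)[O-]>>CC(C)[C:1]1=[N:7][O:6][C@H:8](C)[C@H:2]1[N+](=O)[O-]`.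

Now the forecast, retold briefly. The forecaster reasoned that the nitro group makes the alkene poor in electrons. It reasoned that the filled orbital of partner A would therefore talk mainly to the empty orbital of partner B. The forecaster mistakenly thought that this pairing of ends carries some electronic mismatch, when in fact the ends are matched, with the nucleophilic O6 meeting the electrophilic C8. It expected the nitro-bearing carbon to take up negative charge readily. From that, the carbon-carbon contact was expected to be the short one at the saddle point, and the carbon-oxygen contact was expected to be considerably longer. The forecaster judged that additions of this kind should be easy and should release a lot of energy. The saddle point should therefore come early on the path, with both new contacts expected to be long against their final values. The isopropyl and methyl groups were thought to matter little for the barrier. The barrier itself was expected to be on the low side.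

On to the calculation, geometry first. The reacting atoms form a ring of five atoms at the saddle point, and the path runs in one stage. The optimised saddle point has C1-C2 measuring 2.23 Å at the transition state. For that carbon-carbon contact, the forecast of 2.20 Å for C1-C2 came out 0.03 Å too short, which counts as a hit. The other new contact appears as O6-C8 measuring 2.14 Å. The forecast of 2.55 Å for O6-C8 came out 0.41 Å too long. For scale, the finished ring has C1-C2 measuring 1.52 Å at the product end of the path and O6-C8 measuring 1.45 Å.

How far along are the bonds? A convention to note: bond orders are Wiberg bond orders in the IAO basis and charges are IAO charges, at B3LYP-D3(BJ)/def2-SVP. By that count, C1-C2 has covered 29% of the way to its product bond order at the transition state, and O6-C8 has covered 32% of the way to its product bond order. The bonds that only change order show up as C1-N7 with a bond order of 2.14, C2-C8 with a bond order of 1.51 and N7-O6 with a bond order of 1.36; the last is drawn as a single bond in both reactant and product, and only its computed order changes. The same analysis yields a synchronicity of 0.95 at the transition state. Averaged, the two forming bonds have made 30% of their change in bond order on average at the transition state. On where the saddle point sits, the blind forecast that the transition state would be early holds: this is an early transition state.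

Energies next, and their convention: the level is M06-2X/def2-TZVP//B3LYP-D3(BJ)/def2-SVP in the gas phase and the energies are given in electronic energy, unless something else is named; a barrier is counted from the separated molecules. What does it cost to bend each piece into shape? It takes 19.3 kcal/mol of electronic energy to distort partner A into its transition-state shape at B3LYP-D3(BJ)/def2-SVP in the gas phase. It takes 6.4 kcal/mol of electronic energy to distort partner B into its transition-state shape at B3LYP-D3(BJ)/def2-SVP in the gas phase. Set against these stands an electronic interaction energy of -21.9 kcal/mol between the two distorted partners at the transition state at B3LYP-D3(BJ)/def2-SVP in the gas phase. The surroundings matter too: going from the gas phase to the SMD (solvation model based on density) continuum model of toluene at B3LYP-D3(BJ)/def2-SVP, in electronic energy, raises the barrier, counted from the separated molecules, by 2.9 kcal/mol. Likewise, going from the gas phase to the SMD (solvation model based on density) continuum model of acetonitrile at B3LYP-D3(BJ)/def2-SVP, in electronic energy, raises the barrier, counted from the separated molecules, by 3.5 kcal/mol. The overall change comes out as a reaction energy in electronic energy between the separate, relaxed molecules of the two sides at M06-2X/def2-TZVP//B3LYP-D3(BJ)/def2-SVP in the gas phase that comes to -43.7 kcal/mol.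

Finally the height of the saddle point, checked across functionals on one geometry: with the saddle point and the minima on both sides kept as optimised at B3LYP-D3(BJ)/def2-SVP, the barrier in electronic energy above the separated molecules in the gas phase comes to 3.9 kcal/mol at B3LYP-D3(BJ)/def2-SVP, 8.9 kcal/mol at M06-2X/6-311+G(d,p), 7.8 kcal/mol at PBE0-D3(BJ)/def2-TZVP, 7.7 kcal/mol at ωB97X-D/def2-SVP and 11.6 kcal/mol at M06-2X/def2-TZVP. Against that final value, the blind forecast of 12.5 kcal/mol for the barrier in electronic energy above the separated molecules at M06-2X/def2-TZVP//B3LYP-D3(BJ)/def2-SVP in the gas phase came out 0.9 kcal/mol too high, which counts as a hit.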